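Both reactions can be read from the structures as drawn. The 2-chlorophenyl member is `[CH:3]#[N+:1][S-:2].C[C:4](C)=[CH:7]c1ccccc1Cl>>C[C:4]1(C)[CH:3]=[N:1][S:2][C@@H:7]1c1ccccc1Cl`, and the formyl member is `[CH:3]#[N+:1][S-:2].C[C:4](C)=[CH:7]C=O>>C[C:4]1(C)[CH:3]=[N:1][S:2][C@@H:7]1C=O`. Both start from the reagent `[CH:3]#[N+:1][S-:2]`, and in both alkenes C4 carries two methyl groups while C7 carries one hydrogen. The one group that varies stands on C7: a 2-chlorophenyl ring in `C[C:4](C)=[CH:7]c1ccccc1Cl`, a formyl group in `C[C:4](C)=[CH:7]C=O`. It is bonded directly to an atom that gains a bond. Two bonds form: S2-C7 at the carbon bearing the varied group, and C3-C4 at the other alkene carbon. C4-C7 drops to a single bond, and C3-N1, drawn as a triple bond in the reagent, is a double bond in the product. The product in each case is a five-membered ring holding one sulfur and one nitrogen.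

Three things remain open. How high is the barrier with each group in place? How far has each new bond come at the transition state? Where does each reaction end?

For the energies, unless something else is named, an energy here is an electronic energy at ωB97M-V/def2-TZVP on geometries from B3LYP-D3(BJ)/def2-SVP in the gas phase, and a barrier is counted from the separated molecules. In the calculation, going from the formyl member to the 2-chlorophenyl member raises the barrier in electronic energy above the separated molecules at ωB97M-V/def2-TZVP//B3LYP-D3(BJ)/def2-SVP in the gas phase by 2.8 kcal/mol, from 9.2 kcal/mol to 12.0 kcal/mol.

The transition states come next. The varied group stands on C7, and S2-C7 is the bond to ask about; then comes C3-C4, at the neighbouring carbon. How far has each of these two bonds come in each member, and how evenly do they change? For this comparison, bond orders are Wiberg bond orders in the IAO basis, at B3LYP-D3(BJ)/def2-SVP. Computed for the two structures, the two members are about the same in the mean share of their change in bond order that the two forming bonds have made, the share of its change in bond order that C3-C4 has made, the share of its change in bond order that S2-C7 has made and the synchronicity, all at the transition state. As for the place of the saddle point on the path, the transition state is early in both members.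

Each path then runs on to its ring. Between the two ends, the reaction energy in electronic energy between the separate, relaxed molecules of the two sides at ωB97M-V/def2-TZVP//B3LYP-D3(BJ)/def2-SVP in the gas phase for the 2-chlorophenyl member, -51.7 kcal/mol, is lower than that for the formyl member, -49.1 kcal/mol.

The optimisation of the geometries gives barriers of its own, and the barrier in electronic energy above the separated molecules at B3LYP-D3(BJ)/def2-SVP in the gas phase for the formyl member, 4.2 kcal/mol, is lower than that for the 2-chlorophenyl member, 5.9 kcal/mol.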